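`C=[CH:4][O:7]O.C/[CH:9]=[CH:2]\N`

Start with what sits on the reacting atoms. In the first partner, C4 is part of a vinyl group and is bonded to O7, and O7 carries the second oxygen with its hydrogen. In the second partner, C9 carries a methyl group and C2 an amino group, and a double bond joins the two carbons. The reaction as drawn is `C=[CH:4][O:7]O.C/[CH:9]=[CH:2]\N>>C=[CH:4][C@@H:9](C)[C@@H:2](N)[O:7]O`. Reading across the arrow, C9-C4 forms, C2-O7 forms, C4-O7 breaks, and C2-C9 drops to a single bond. At the transition state the reacting atoms form a ring of four atoms.

From the structures one would expect the amino group to push electron density onto C9 and make it attack C4. The forecaster reasoned that C4-O7 should stretch as C9 approached C4. Only once C4-O7 was largely broken would O7 swing across and close onto C2. The forecaster concluded that C4-O7 should change before C2-O7, and that the path should run in two stages under one saddle point. The first stage would be addition with cleavage, and the second would be capture of oxygen. The forecaster judged that the transition state should be central, with C9-C4 and C4-O7 each partly changed there. It reasoned that the barrier should come from breaking a bond to oxygen at a vinylic carbon inside a four-membered arrangement. The amino group's donation should relieve that cost only in part.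

Now for the path itself: barriers are counted from the complex of the two partners; unless something else is named they are given in electronic energy, in the gas phase, at B3LYP-D3(BJ)/def2-SVP, and by bond order is meant the Wiberg bond order in the IAO basis, by charge the IAO charge. The atoms to watch are C4, C9, C2 and O7. 1% into the stretch of the path in which the bonds change, the electronic energy at B3LYP-D3(BJ)/def2-SVP in the gas phase stands at 21.8 kcal/mol above the complex of the two partners; C9-C4 is 2.40 Å long (bond order 0.08), C2-O7 is 2.46 Å long (0.02), C4-O7 is 1.39 Å long (0.98).

Where does the transition state lie? The transition state lies at 38% of the stretch of the path in which the bonds change. And how do C9-C4, C2-O7 and C4-O7 stand there? 38% into the stretch of the path in which the bonds change, the electronic energy at B3LYP-D3(BJ)/def2-SVP in the gas phase stands at 50.0 kcal/mol above the complex of the two partners; C9-C4 is 1.62 Å long (bond order 0.82), C2-O7 is 2.18 Å long (0.24), C4-O7 is 1.67 Å long (0.57). How high is that point? The calculation finds a barrier in electronic energy above the complex of the two partners at ωB97M-V/def2-TZVP//B3LYP-D3(BJ)/def2-SVP in the gas phase that comes to 53.8 kcal/mol. Right beside it stands a barrier in electronic energy above the complex of the two partners at B3LYP-D3(BJ)/def2-SVP in the gas phase that comes to 50.0 kcal/mol. The blind forecast of 35.0 kcal/mol for the barrier in electronic energy above the complex of the two partners at B3LYP-D3(BJ)/def2-SVP in the gas phase came out 15.0 kcal/mol too low. As for its position, the blind forecast that the transition state would be central holds: the three forming and breaking bonds have made 51% of their change in bond order at the transition state, on average: by that measure (under 40% early, over 60% late) it is central; where it lies on the way, in per cent of the stretch, is another measure.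

Do the bonds change together or one after the other? Along the path C9-C4 changes before C2-O7, and along the path C4-O7 lags behind C9-C4. Bond by bond, C9-C4 reaches half of its change at 23% of the stretch of the path in which the bonds change, C4-O7 reaches half of its change at 40% of that stretch, and C2-O7 reaches half of its change at 56% of that stretch. The blind forecast that the path would run in two stages does not hold: along the path the bonds change in one stage. On the sequence of the two oxygen bonds, the forecast that C4-O7 would change before C2-O7 along the path has the numbers leaning in its favour: they put C4-O7 ahead, though not by enough on every measure for a firm call.

Now look at O7 and its two carbons, C4 and C2. 100% into the stretch of the path in which the bonds change, the electronic energy at B3LYP-D3(BJ)/def2-SVP in the gas phase stands at 3.4 kcal/mol above the complex of the two partners; C9-C4 is 1.50 Å long (bond order 1.00), C2-O7 is 1.60 Å long (0.78), C4-O7 is 2.54 Å long (0.01). At 100% of that stretch the path is not yet at its end: the energy there lies 23.7 kcal/mol above the minimum at the product end of the path. The step as a whole has a reaction energy of -20.3 kcal/mol in electronic energy between the minima at the two ends of the path at B3LYP-D3(BJ)/def2-SVP in the gas phase.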